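The problem as it is set: methyl isocyanate and cyanamide combine into a single product, `CN=[C:6]=[O:3].N#[C:1][NH2:8]>>C/N=[C:6](/[O:3][C:1]#N)[NH2:8]`. How high is the barrier of this step, and what is its reaction energy? For the convention, energies are given in electronic energy at B3LYP-D3/TZVP in the gas phase, unless something else is named, and a barrier is counted from the separate reactants, each as the data set optimised it on its own. The RGD1 data set reports no path followed from this saddle point at a DFT level; it assigned the saddle point to this reaction with a trained classifier; the energies, at B3LYP-D3/TZVP, are the set's own, and the bond orders and charges are ours, at B3LYP-D3(BJ)/def2-SVP on the set's geometries.

The solution begins with the drawn structures. The reactants are `CN=[C:6]=[O:3]` and `N#[C:1][NH2:8]`, and the product is `C/N=[C:6](/[O:3][C:1]#N)[NH2:8]`. In the isocyanate, C6 carries a double bond to O3 and a double bond to the nitrogen that holds the methyl group. In cyanamide, the amino nitrogen N8 is bonded to the cyano carbon C1. In the product, N8 is bonded to C6, and the cyano group is attached to O3. Two new bonds are therefore needed, and one old bond is given up. C6-N8 forms. O3-C1 forms. N8-C1 breaks. C6-O3 drops to a single bond. The atoms C6, O3, C1 and N8 make up a ring of four atoms at the transition state, and no hydrogen changes its place.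

How costly should such a four-membered exchange be? The forecaster reasoned that C6 is a strong electrophile, so that attack by N8 would be easy to begin. It thought that N8 is a weak nucleophile, since its lone pair would be drawn toward the cyano group. The forecaster argued that the same sharing of electrons would make N8-C1 costly to break. It reasoned that the linear cyano carbon could take electrons from O3 only sideways, and that no hydrogen relay would soften the build-up of charge. The forecaster expected the cost to exceed that of a simple amine addition to an isocyanate, but it expected the cost to stay below that of an outright dissociation. The forecaster thought that the growing C6-N8 bond and the bridging cyano carbon would steady the charges on O3 and N8.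

For this case the calculation gives a barrier in electronic energy at B3LYP-D3/TZVP in the gas phase (above the separate reactants, each as the data set optimised it on its own) that comes to 64.9 kcal/mol. On the height of the climb: the blind forecast of 38.0 kcal/mol for the barrier in electronic energy at B3LYP-D3/TZVP in the gas phase (above the separate reactants, each as the data set optimised it on its own) was 26.9 kcal/mol too low.

What does the ring look like at the saddle point? The forecaster expected N8-C1 to be stretched well beyond its reactant length. It expected O3-C1 to be the longer of the two contacts of the cyano carbon, since it thought that bonding to oxygen would come slightly behind rupture from nitrogen.

The calculated geometry shows C6-N8 at 1.56 Å and O3-C1 at 1.62 Å and N8-C1 at 1.56 Å at the transition state. On the new bond to oxygen: the forecast of 1.95 Å for O3-C1 was 0.33 Å too long. On the bond that is given up: the forecast of 1.85 Å for N8-C1 was 0.29 Å too long.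

How far has each bond come in this one picture? For the bookkeeping, the bond orders are of Wiberg's kind, in the IAO basis and the charges are IAO charges, at B3LYP-D3(BJ)/def2-SVP on the data set's geometries. By that count, C6-N8 has made 74% of its change in bond order at the transition state, and O3-C1 has made 52% of its change in bond order. For the bond to be given up, N8-C1 has made 40% of its change in bond order. By this measure, the forecaster's guess that bonding to oxygen would come slightly behind rupture from nitrogen did not hold. On the pair of bonds at N8: at the transition state, N8-C1 is less advanced than C6-N8. For the carbonyl bond the calculation gives a C6-O3 bond order of 1.20 at the transition state. On the position of the saddle point between the two sides: this is a central transition state.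

The last question is where the product stands against the reactants. The calculation gives a reaction energy of 14.2 kcal/mol in electronic energy at B3LYP-D3/TZVP in the gas phase (between the molecules of the two sides, each as the data set optimised it on its own). For the way back it gives a reverse barrier in electronic energy at B3LYP-D3/TZVP in the gas phase (above the product as the data set optimised it on its own) that comes to 50.7 kcal/mol.

In short: a barrier of 64.9 kcal/mol in electronic energy at B3LYP-D3/TZVP in the gas phase (above the separate reactants, each as the data set optimised it on its own); a reaction energy of 14.2 kcal/mol in electronic energy at B3LYP-D3/TZVP in the gas phase (between the molecules of the two sides, each as the data set optimised it on its own).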